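`C[N:6]=[C:2]=[C:3](C)[C:7](=O)O`

Notes to self on the shift of the acid group. Bonds in play: N6-C7 forms and C7-C3 breaks. That is the whole change in connectivity as drawn: the carboxylic acid carbon C7 leaves C3 and ends up on N6.

The starting structure is `C[N:6]=[C:2]=[C:3](C)[C:7](=O)O`. N6 carries a methyl group and is doubly bonded to C2. C2 is doubly bonded to C3, and C3 bears a methyl group plus C7. The outcome is `C[N:6]([C:2]#[C:3]C)[C:7](=O)O`. Here N6 holds three substituents: its methyl group, C7 and C2. Along the chain, N6-C2 drops to a single bond in the drawing, and C2 and C3 are now drawn with a triple bond between them.

C7 travels from one end of the N6, C2, C3 unit to the other end. At the saddle point the reacting atoms N6, C2, C3 and C7 form a ring of four atoms.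

All stationary points, meaning the saddle point and the minima on both sides, were optimised at B3LYP-D3(BJ)/def2-SVP in the gas phase. Every other level is a single point on those geometries.

Questions to keep open while reading on. How high is the barrier for a migration through this ring? What does each of the other two levels make of it? What does the reaction energy come to?

Convention, stated once: barriers are counted from the minimum at the reactant end of the path; unless something else is named they are given in electronic energy, in the gas phase, at B3LYP-D3(BJ)/def2-SVP.

Barriers, one level after another: with the saddle point and the minima on both sides kept as optimised at B3LYP-D3(BJ)/def2-SVP, the barrier in electronic energy above the minimum at the reactant end of the path in the gas phase comes to 89.6 kcal/mol at B3LYP-D3(BJ)/def2-SVP, 90.4 kcal/mol at B3LYP/def2-SVP and 92.2 kcal/mol at ωB97M-V/def2-TZVP.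

Now the reaction energies. The geometry's own level yields a reaction energy of 12.3 kcal/mol in electronic energy between the minima at the two ends of the path at B3LYP-D3(BJ)/def2-SVP in the gas phase. Next in line is a reaction energy of 12.0 kcal/mol in electronic energy between the minima at the two ends of the path at B3LYP/def2-SVP//B3LYP-D3(BJ)/def2-SVP in the gas phase. The third entry is a reaction energy of 11.7 kcal/mol in electronic energy between the minima at the two ends of the path at ωB97M-V/def2-TZVP//B3LYP-D3(BJ)/def2-SVP in the gas phase.

Now the shifts in the barrier, same order of levels. Set against B3LYP-D3(BJ)/def2-SVP, B3LYP/def2-SVP//B3LYP-D3(BJ)/def2-SVP moves the barrier, counted from the minimum at the reactant end of the path, by 0.8 kcal/mol, which counts as about the same, both in electronic energy in the gas phase. Set against B3LYP-D3(BJ)/def2-SVP, ωB97M-V/def2-TZVP//B3LYP-D3(BJ)/def2-SVP raises the barrier, counted from the minimum at the reactant end of the path, by 2.6 kcal/mol, both in electronic energy in the gas phase.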